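`C/[N:7]=[C:3](N)/[CH:8]=[CH:5]/C`

An amino group on C3, a methyl group on N7 and a methyl group on C5 are the substituents of the reacting chain in `C/[N:7]=[C:3](N)/[CH:8]=[CH:5]/C>>C[N:7]1[C:3](N)=[CH:8][CH:5]1C`. The bonds that change in this step: a carbon-nitrogen bond forms, a carbon-carbon single bond becomes a double bond, a carbon-carbon double bond becomes a single bond and a carbon-nitrogen double bond becomes a single bond; the members of its class, steps that start from one molecule, drawn from a public data set and recomputed here, share this pattern. For the class it counts which bonds change and which of them share an atom, nothing else in the molecule; no member has more than 9 non-hydrogen atoms. The reactant is an open-chain amidine. Its central carbon C3 has three neighbours: the imine nitrogen N7, the nitrogen of the amino group and the alkene carbon C8. N7 carries the methyl group and has a double bond to C3, while C3 is joined by a single bond to C8, which has a double bond to C5. N7 and C5 stand at the two ends of this chain of four atoms. C8 bears one hydrogen, and C5 bears one hydrogen beside its methyl group. In the step the two chain ends join: the new bond C5-N7 closes. C3-N7 drops to a single bond, C3-C8 rises to a double bond and C8-C5 drops to a single bond. The product is a four-membered ring with one nitrogen atom, in which N7 bears three single bonds, C5 is a saturated carbon holding its methyl group and hydrogen, and the ring double bond joins C3, with its amino group, to C8. Measured from the minimum at the reactant end of the path, the two barriers share one level, B3LYP-D3(BJ)/def2-SVP in the gas phase, which also gave geometries and harmonic frequencies; in this class one molecule passes through the saddle point. At absolute zero the vibrations still hold energy, the zero-point energy; its change up to the saddle point corrects the electronic barrier. This step's barrier goes from 46.2 kcal/mol in electronic energy to 45.0 kcal/mol with zero-point energy: by -1.2 kcal/mol. Counted over 212 of the class's steps, the correction has a median of -1.3 kcal/mol; the middle four fifths reach from -2.0 kcal/mol to -0.8 kcal/mol; the step told here lies inside that range. A margin of 0.7 kcal/mol around the electronic barrier less 1.3 kcal/mol took in at least four in five of these steps: keep it for a further step. 46.2 kcal/mol less 1.3 kcal/mol leaves 44.9 kcal/mol; computed: 45.0 kcal/mol; the gap, 0.1 kcal/mol, lies inside the margin.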